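At the reactant end of the path, before any bond has started to change, the molecule is an open chain. Its structure is `C[C:1](=[CH2:7])[C:9](C)=[N+:5]=[N-:3]`, a vinyldiazo compound. What does the path turn it into? The other end holds `C[C:1]1=[C:9](C)[N:5]=[N:3][CH2:7]1`, a five-membered ring.

As drawn, from left to right, this step is a 1,5-electrocyclisation of a vinyldiazo compound to a 3H-pyrazole.

What does the open chain bear at each reacting atom? Read along it from the carbon end. C7 is a methylene end: it carries two hydrogens and is double-bonded to C1. C1 carries a methyl group and is single-bonded to C9. C9 carries a methyl group of its own and is double-bonded to N5. N5 has a formal positive charge and is double-bonded to N3. N3 is the terminal nitrogen, with a formal negative charge and no substituent.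

Which atoms meet? The two ends of that chain do, C7 and N3. C7-N3 is the new bond, the one bond that forms as drawn. It closes the ring of the product, which runs through C1, C9, N5, N3 and C7.

What becomes of the bonds that are already there? As drawn, none of them breaks; what differs between the two structures is their order. C7-C1 drops to a single bond. C1-C9 rises to a double bond. C9-N5 drops to a single bond. N5-N3 is drawn as a double bond in both structures. The formal charges on N5 and N3 are gone from the drawing of the product, which carries none.

What does the product bear at the same atoms? No atom is gained or lost, and no hydrogen changes place. C1 and C9 are now the two carbons of the ring's double bond, and each still carries its methyl group. N5 is joined to C9, and N3 is joined to C7, with the two nitrogens bearing no substituent. C7 is the ring's methylene group, standing between N3 and C1 with its two hydrogens.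

How far a bond has come means the share that it has made of its change in Wiberg bond order between the path's two ends; energies are electronic, at B3LYP-D3(BJ)/def2-SVP, in the gas phase, counted from the minimum at the reactant end of the path. The barrier comes to 23.5 kcal/mol, the reaction energy to -11.6 kcal/mol. At the saddle point C7-N3 measures 2.22 Å (bond order 0.44).

The 81 steps of its class, computed alike, have a median of 41% for how far the forming bond has come at the saddle point, and eight of ten lie between 38% and 43%; here it is 38%: this step lies at the lower edge of that span, within a point of its end. Cut in two at their median reaction energy, -4.2 kcal/mol, these steps part so: the half with the lower reaction energies has its saddle points at a median of 39%, the other half at 42%: in this class the bonds have come less far at the saddle points of the steps with the lower reaction energies; this step is of the half with the lower reaction energies. Three classes, computed alike and ordered by their median reaction energies, each with that median and, behind it, the median of how far the bonds have come at its saddle points: a 1,2-shift of hydrogen in a singlet carbene, 127 steps: -55.2 kcal/mol, 48%; an uncatalysed four-centre hydrosilylation of carbon dioxide, 44 steps: -12.1 kcal/mol, 49%; this step's class, 81 steps: -4.2 kcal/mol, 41%. In this step's class the bonds have come within 3 points of the class's median in eight of ten or more of the steps: so much to allow for on a next step of the class; less far the lower that next step's reaction energy. At the more reliable ωB97M-V/def2-TZVP the median reaction energy for this step's class would be about -11 kcal/mol in place of -4.2 kcal/mol.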